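`[F:6][C:3][F:4].CC(=O)[C:8]#[C:5]C(C)(C)C`

Look with me at the bonds that have to be made. The carbene carbon C3 of `[F:6][C:3][F:4]` carries two fluorines, F6 and F4, and it meets the triple bond C8-C5 of `CC(=O)[C:8]#[C:5]C(C)(C)C`. C3-C8 forms, and C3-C5 forms in the same step. C8-C5 drops to a double bond. What comes out is `CC(=O)[C:8]1=[C:5](C(C)(C)C)[C@:3]1([F:6])[F:4]`, a three-membered ring that keeps the acetyl group on C8, the tert-butyl group on C5 and both fluorines on C3.

There is one saddle point here. How high does it lie? That question needs a convention. For what I tell you now, the level is ωB97M-V/def2-TZVP//B3LYP-D3(BJ)/def2-SVP in the gas phase and the energies are given in electronic energy, unless something else is named; a barrier is counted from the separated molecules. On that convention the calculation finds a barrier of 7.5 kcal/mol in electronic energy above the separated molecules at ωB97M-V/def2-TZVP//B3LYP-D3(BJ)/def2-SVP in the gas phase.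

Is that the barrier? It is one way of quoting it, and you can walk from it through the other kinds of energy. What happens with zero-point energy? The same saddle point then has a barrier of 8.5 kcal/mol in electronic energy with zero-point energy above the separated molecules at ωB97M-V/def2-TZVP//B3LYP-D3(BJ)/def2-SVP in the gas phase. The enthalpy of activation is the difference in enthalpy between the transition state and the starting point from which you count. For this step it comes out as a barrier of 8.0 kcal/mol in enthalpy above the separated molecules at ωB97M-V/def2-TZVP//B3LYP-D3(BJ)/def2-SVP in the gas phase.

And the free energy? Here you read a barrier of 21.2 kcal/mol in free energy (harmonic, 1 atm) above the separated molecules at ωB97M-V/def2-TZVP//B3LYP-D3(BJ)/def2-SVP in the gas phase. On the geometry level, going from electronic energy to free energy (harmonic, 1 atm) at B3LYP-D3(BJ)/def2-SVP in the gas phase raises the barrier, counted from the separated molecules, by 13.7 kcal/mol. What does the treatment of the low modes do? With it you get a barrier of 21.3 kcal/mol in free energy (low modes after Grimme, 1 atm) above the separated molecules at ωB97M-V/def2-TZVP//B3LYP-D3(BJ)/def2-SVP in the gas phase. What about the standard state? Change it, and the computed value is a barrier of 19.4 kcal/mol in free energy (low modes after Grimme, 1 M) above the separated molecules at ωB97M-V/def2-TZVP//B3LYP-D3(BJ)/def2-SVP in the gas phase.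

Now the second matter: from where do you count? The two partners can form a complex ahead of the saddle point, and that complex is a starting point of its own. Counted from there, the climb is a barrier of 10.6 kcal/mol in electronic energy above the complex of the two partners at ωB97M-V/def2-TZVP//B3LYP-D3(BJ)/def2-SVP in the gas phase. The free energy from the same starting point shows a barrier of 13.1 kcal/mol in free energy (harmonic, 1 atm) above the complex of the two partners at ωB97M-V/def2-TZVP//B3LYP-D3(BJ)/def2-SVP in the gas phase. How far apart do the two zeros lie on the level of the geometry itself? There, counted from the complex of the two partners the barrier in electronic energy at B3LYP-D3(BJ)/def2-SVP in the gas phase is 5.6 kcal/mol higher than counted from the separated molecules. The depth of the complex is no sharp number here: in a double-zeta basis close partners borrow each other's basis functions, and that lowers both the complex and the transition state by a few kcal/mol against the separated molecules.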